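Let us begin with what the forecaster could see, and what not. It saw the drawn structures, the list of bonds that change, and the method to be used; it saw no energy, no length and no bond order from the calculation. You are in the same position for the next few minutes, so look at the reactant with me: `O=[CH:4][CH:3]1COC1`. The aldehyde carbon C4 carries H4. Its neighbour C3 carries H3 and is one corner of a ring of four atoms that contains an oxygen. The products are `[H][H]` and `O=C=C1COC1`.

What has to happen? C4-H4 breaks, C3-H3 breaks, and H4-H3 forms. The bond C4-C3 rises to a double bond. The ring oxygen and the two methylene groups keep all their bonds. The reacting atoms C3, C4, H4 and H3 close a ring of four atoms at the saddle point.

Now the forecast. The forecaster reasoned that the four atoms would have to crowd into a nearly square arrangement with poor orbital overlap. It reasoned that the two hydrogens would need to approach each other while their bonds to carbon stretch. A step of this type was therefore expected to be very costly. The forecaster thought that the tertiary position of C3 should weaken C3-H3 slightly, and it thought that the ring oxygen would offer no help through conjugation. The barrier was expected among the high values that the forecaster judged typical for such eliminations.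

What of the geometry? The forecaster argued that a strongly uphill step should have a transition state looking like the products. The new bond between the hydrogens was expected to be largely made, and the forecaster pictured it as only somewhat stretched beyond free hydrogen. The bonds from carbon to hydrogen should by then be clearly stretched. On position, the forecaster concluded that the saddle point would be late.

Now we turn to the calculation, and we start with geometry. How close have the two hydrogens come? The optimised saddle point has H4-H3 measuring 1.05 Å at the transition state. On this distance, the forecast of 1.05 Å for H4-H3 is exactly the calculated value and counts as a hit. For scale, you can set beside it H4-H3 measuring 0.76 Å at the product end of the path.

Next, the bond at the ring carbon. It starts with C3-H3 measuring 1.10 Å at the reactant end of the path, and the saddle point shows C3-H3 measuring 1.69 Å at the transition state. The forecast of 1.50 Å for C3-H3 is 0.19 Å shorter than the calculated value. What about the aldehyde hydrogen? There you find that C3-H3 at the transition state, 1.69 Å, is longer than C4-H4, 1.34 Å.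

How high is the climb? A convention is needed before any energy: energies are given in electronic energy at ωB97M-V/def2-TZVP//B3LYP-D3(BJ)/def2-SVP in the gas phase, unless something else is named, and a barrier is counted from the minimum at the reactant end of the path. The calculation finds a barrier of 86.4 kcal/mol in electronic energy above the minimum at the reactant end of the path at ωB97M-V/def2-TZVP//B3LYP-D3(BJ)/def2-SVP in the gas phase. For the height of the step, the blind forecast of 85.0 kcal/mol for the barrier in electronic energy above the minimum at the reactant end of the path at ωB97M-V/def2-TZVP//B3LYP-D3(BJ)/def2-SVP in the gas phase lies 1.4 kcal/mol under the calculated value and counts as a hit.

The remaining question is where along the path the saddle point lies, and lengths alone are awkward for that. Bond orders serve here, with one note on terms: by bond order is meant the Wiberg bond order in the IAO basis, by charge the IAO charge, at B3LYP-D3(BJ)/def2-SVP. Take the bonds one by one. At the ring carbon, C3-H3 stands at 73% of its change in bond order at the transition state. At the aldehyde carbon, C4-H4 stands at 45% of its change in bond order. Between the hydrogens, H4-H3 stands at 29% of its change in bond order. The bond between the two carbons has a bond order of 1.37 for C4-C3. Computed over the set, on average the three forming and breaking bonds stand at 49% of their change in bond order. As to the place of the transition state, the blind forecast that the transition state would be late does not hold: the saddle point is central.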